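Which of the two new bonds has come further at the transition state of `CCC/[CH:9]=[N+:2]1/CCC(=O)[N-:8]1.C[N:4]=[CH2:3]>>CCC[C@H:9]1[N:2]2CCC(=O)[N:8]2[CH2:3][N:4]1C`, and how high is the barrier on the way there?

The step drawn here, read from left to right, is a 1,3-dipolar cycloaddition of an azomethine imine to an imine.

Partner A is `CCC/[CH:9]=[N+:2]1/CCC(=O)[N-:8]1`, which bears N2, N8 and C9, and partner B is `[CH2:3]=[N:4]C`, which bears C3 and N4. Partner A is built on a five-membered ring that holds two nitrogen atoms, two methylene groups and a carbonyl carbon. N2 carries the formal positive charge and a double bond to C9. C9 bears a propyl group and one hydrogen. N8 carries the formal negative charge and is bonded to the carbonyl carbon. In partner B, C3 is a methylene end, double-bonded to N4, and N4 bears a methyl group.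

Read forward, C9-N4 forms and N8-C3 forms. In the same step C9-N2 drops to a single bond and N4-C3 drops to a single bond. The product holds two five-membered rings that share a nitrogen-nitrogen bond. What is open? Do the new bonds arise in a single passage, how far has each come at the saddle point, which partner gives up charge, and what does bending each partner cost?

Start with the geometry. The transition state is endo. The optimised structure has 1.94 Å for C9-N4 and 2.26 Å for N8-C3 at the transition state, and the bonds end as C9-N4 at 1.47 Å at the product end of the path and N8-C3 at 1.45 Å.

How far has each bond come? Bond orders are Wiberg bond orders in the IAO basis and charges are IAO charges, at B3LYP-D3(BJ)/def2-SVP. C9-N4 has made 45% of its change in bond order at the transition state, and N8-C3 has made 28% of its change in bond order. Along the path N8-C3 lags behind C9-N4. The pair of forming bonds shows a synchronicity of 0.77 at the transition state. The two drawn double bonds carry a C9-N2 bond order of 1.32 at the transition state and an N4-C3 bond order of 1.59. Along the path the bonds change in one stage, and this is an early transition state.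

Which way does charge go? Partner B has given up 0.03 e of charge at the transition state, and partner A has taken up 0.03 e of charge at the transition state.

Now the energy. Unless something else is named, an energy here is an electronic energy at B3LYP-D3(BJ)/def2-TZVP on geometries from B3LYP-D3(BJ)/def2-SVP in the gas phase and a barrier is counted from the separated molecules. What does bending the partners cost, and what do they get back from their contact? The 17.8 kcal/mol of electronic energy to distort partner A, the 4.2 kcal/mol of electronic energy to distort partner B and the electronic interaction energy of -17.0 kcal/mol between them add up to the barrier of 5.0 kcal/mol in electronic energy above the separated molecules at B3LYP-D3(BJ)/def2-SVP in the gas phase.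

How high is the step as a whole? The calculation arrives at a barrier of 10.2 kcal/mol above the separated molecules, in electronic energy at B3LYP-D3(BJ)/def2-TZVP//B3LYP-D3(BJ)/def2-SVP in the gas phase.

Where does it end? The step closes with a reaction energy of -22.0 kcal/mol between the separate, relaxed molecules of the two sides, in electronic energy at B3LYP-D3(BJ)/def2-TZVP//B3LYP-D3(BJ)/def2-SVP in the gas phase. B3LYP-D3(BJ)/def2-TZVP puts this step's reaction energy too high: on the same geometries ωB97M-V/def2-TZVP gives -33.4 kcal/mol. ωB97M-V/def2-TZVP also gives this step a barrier of 9.2 kcal/mol, though there it is not clearly the better level.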